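`[Pd+:2]([c:3]1c2c(N)nnc(O)c2n(COC(CO)CO)c1)(<-[OH:4][B-:5](O)(O)[c:6]1ccc(cc1)F)<-[P:1](c1ccccc1)(c1ccccc1)c1ccccc1`

Two aryl groups share this step: a fused heteroaryl, a five-membered ring joined to a six-membered ring, sits on Pd2 through C3, and a fluorophenyl group sits on B5 through C6. The step is drawn here: `[Pd+:2]([c:3]1c2c(N)nnc(O)c2n(COC(CO)CO)c1)(<-[OH:4][B-:5](O)(O)[c:6]1ccc(cc1)F)<-[P:1](c1ccccc1)(c1ccccc1)c1ccccc1>>[Pd:2]([c:6]1ccc(F)cc1)(<-[OH:4][B:5](O)O)(<-[P:1](c1ccccc1)(c1ccccc1)c1ccccc1)[c:3]1cn(c2c(nnc(N)c21)O)COC(CO)CO`. The change drawn is a transmetalation from boron to palladium. The drawing leaves it out, but C6 bridges B5 and Pd2 from the start. The origin of both energies and geometries is OrbMol v2, which is a neural network potential. The phosphine is triphenylphosphine, bound through P1. B5 holds three oxygens, and O4 among them also sits on Pd2, closing a four-membered ring of Pd2, O4, B5 and C6. Only this step of the coupling was computed, starting from the bound boronate.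

The forecaster read Pd2 as a cationic, T-shaped centre whose fourth site was weakly filled by C6, held in place by O4 in a ready-made four-membered ring, with no ligand needing to leave. Boron, four-coordinate and anionic, was taken to hold C6 by an already long, polarised bond, leaving the aryl group primed to migrate. The attraction between cationic palladium and anionic boronate suggested a tight start, and the step was seen as cancelling that charge separation internally. The para fluorine, pulling through the sigma framework and giving back through the ring, was judged to slow the migration only a little. The main cost, in the forecaster's view, lay in the strain of the ring and in stretching C6-B5 before Pd2-C6 paid back in full. C3 opposite O4 was thought to loosen Pd2-O4 and help boron leave as a neutral boric acid still held through O4, while P1 opposite C6 was thought to keep the forming bond long at first. From this the forecaster settled on a moderate barrier and a fairly central saddle point.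

The potential mimics ωB97M-V in def2-TZVPD. The bond Pd2-C6 is completed, and C6-B5 is lost. In the form it leaves Pd2-C6 is 2.32 Å, at the transition state 2.14 Å, in the form it reaches 2.03 Å. The guess of 2.21 Å for the forming bond at the transition state proved 0.07 Å too long. In the form it leaves C6-B5 is 1.66 Å, at the saddle point 2.01 Å. The guess for the breaking bond at the saddle point, 1.90 Å, came out 0.11 Å too short. Around Pd2, C6 faces P1 and O4 faces C3 at the transition state. The angle Pd2-C6-B5 moves from 83° in the form it leaves to 75° in the transition state. B5-O4 is 1.54 Å in the form it leaves, 1.46 Å in the transition structure and 1.40 Å in the form it reaches. The total of the angles between the oxygens at B5 reads 343° in the transition state, against 329° in the form it leaves and 360° in the form it reaches. Pd2-P1 reads 2.32 Å at the saddle, against 2.26 Å in the form it leaves and 2.39 Å in the form it reaches. Pd2-C3 comes to 1.97 Å in the transition state, against 1.96 Å in the form it leaves and 1.97 Å in the form it reaches. Barriers start from the starting form, in gas-phase electronic energy. The step passes over an 11.5 kcal/mol barrier. The barrier rests on one initial conformer. The forecast of 12.0 kcal/mol for the barrier proved 0.5 kcal/mol too high. End minus start is 0.4 kcal/mol, too little to call one the lower.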